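`C[C:7]1=[CH:8][C@H:9](c2ccccc2)[S:6](=O)(=O)[CH2:4]1`

The bonds to be made and broken, C9-S6, C4-S6, C9-C8, C7-C4 and C8-C7, all sit in this drawn reaction: `C[C:7]1=[CH:8][C@H:9](c2ccccc2)[S:6](=O)(=O)[CH2:4]1>>C[C:7](/[CH:8]=[CH:9]/c1ccccc1)=[CH2:4].O=[S:6]=O`. As drawn, from left to right, this step is a cheletropic loss of sulfur dioxide from a 3-sulfolene to a diene.

Start with the starting material, `C[C:7]1=[CH:8][C@H:9](c2ccccc2)[S:6](=O)(=O)[CH2:4]1`. It is a five-membered ring of four carbons and one sulfur. Going round from the sulfur, S6 is joined to C4, C4 to C7, C7 to C8 by the one drawn ring double bond, C8 to C9, and C9 back to S6. S6 carries two oxygens, each drawn with a double bond, and it keeps both of them in the small product, `O=S=O`.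

Now the groups on the reacting atoms. C4 is a methylene carbon, with two hydrogens beside its bonds to S6 and C7. C7 carries a methyl group and has no hydrogen. C8 carries one hydrogen. C9 carries one hydrogen and a phenyl group, and it is the one stereocentre of the reactant, drawn with a defined configuration. The two carbons bonded to sulfur are therefore different as drawn: one is a plain methylene, the other bears the phenyl group.

Then the changes, bond by bond. C9-S6 breaks. C4-S6 breaks. The ring is open once the sulfur has left, and the four ring carbons remain as a chain, in the order C4, C7, C8, C9. No new partner joins any atom, each carbon keeps the carbon neighbours it had, and no hydrogen changes place. Inside the chain, C9-C8 rises to a double bond. C7-C4 rises to a double bond. C8-C7 drops to a single bond.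

The product of all this is the diene `C[C:7](/[CH:8]=[CH:9]/c1ccccc1)=[CH2:4]`. C4 is now its terminal methylene end, C7 still bears the methyl group, and C9 still bears the phenyl group. The double bond at C9 is drawn trans, and C9 is a stereocentre no longer.

At B3LYP-D3(BJ)/def2-SVP in the gas phase: electronic energies, counted from the minimum at the reactant end of the path; a bond's progress is the share made of its change in Wiberg bond order between the path's two ends. The step has a barrier of 16.1 kcal/mol and a reaction energy of -0.4 kcal/mol. The saddle point has C9-S6 at 2.49 Å (bond order 0.25) and C4-S6 at 2.09 Å (bond order 0.49). 51%: so far, on the mean, the two breaking bonds have come at the saddle point; over 408 steps of the class, computed alike, the median is 54%, and the middle eight tenths run from 50% to 58%: this step lies at the lower edge of that span, within a point of its end. Cut in two at their median reaction energy, +1.1 kcal/mol, these steps stand so: the half with the lower reaction energies has its saddle points at a median of 54%, the other half at 55%: within a point of each other: in this class the two halves do not part; this step is of the half with the lower reaction energies. Over 87 classes computed alike the classes' saddle points lie at a median of 27% in the most downhill third of the classes, by their median reaction energies (-107.9 kcal/mol to -31.5 kcal/mol), of 39% in the middle third and of 51% in the third at the uphill end (-9.5 kcal/mol to +39.7 kcal/mol); this step's class, at +1.1 kcal/mol, stands in the last third; for related steps textbooks know this direction, the more downhill the earlier the saddle point, as the Hammond postulate. Eight of ten or more of the steps of this step's class keep within 4 points of its median; allow for as much on a next step of the class. With the geometries unchanged, a better level, ωB97M-V/def2-TZVP, gives this step a barrier of 29.9 kcal/mol and a reaction energy of +12.9 kcal/mol. In electronic energy the step is therefore uphill, not downhill. At ωB97M-V/def2-TZVP the median reaction energy for this step's class would be about +14 kcal/mol in place of +1.1 kcal/mol.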